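I start from the drawing: `C/[CH:9]=[CH:2]\[CH:3]=[CH2:6].CC/[CH:4]=[N:8]/C>>CC[C@@H:4]1[C@H:9](C)[CH:2]=[CH:3][CH2:6][N:8]1C`. C9 carries a methyl group. C6 is a bare methylene end. C4 carries an ethyl group and a hydrogen, and N8 carries a methyl group. Two bonds form, C9-C4 and C6-N8. C4-N8 drops to a single bond. C9-C2 and C3-C6 each drop to a single bond, and C2-C3 rises to a double bond. The atoms C4, C9, C2, C3, C6 and N8 make up the new ring of six atoms in the product.

As drawn, from left to right, this step is a hetero-Diels-Alder reaction of a diene with a heterodienophile.

The saddle point I want is the exo one. How hard should it be to reach? The forecaster reasoned that neither partner carried an activating group. It thought the step would rest on the intrinsic reactivity of a nitrogen-containing dienophile. It judged that reactivity to be lower than a carbon analogue's because the carbon-nitrogen pi bond was stronger. For the product it expected pi bonds to give way to sigma bonds in a downhill ring closure. It expected the loss of the carbon-nitrogen pi bond to temper that gain. It thought the substituents on C4 and C9 would temper it further.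

Now I need numbers, and a convention comes with them: the level is ωB97M-V/def2-TZVP//B3LYP-D3(BJ)/def2-SVP in the gas phase, the energies are given in electronic energy and a barrier is counted from the separated molecules, unless something else is named. I take the bare electronic energy as my base, and the calculation gives a barrier of 32.7 kcal/mol at ωB97M-V/def2-TZVP//B3LYP-D3(BJ)/def2-SVP in the gas phase, in electronic energy, above the separated molecules. As for the height of this climb, the blind forecast of 33.0 kcal/mol for the barrier in electronic energy above the separated molecules at ωB97M-V/def2-TZVP//B3LYP-D3(BJ)/def2-SVP in the gas phase turned out 0.3 kcal/mol too high, which counts as a hit.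

I go on to the next kind of energy. With the vibrational ground state included, I write down a barrier of 35.0 kcal/mol at ωB97M-V/def2-TZVP//B3LYP-D3(BJ)/def2-SVP in the gas phase, in electronic energy with zero-point energy, above the separated molecules. Thermal terms come next, and here I have a barrier of 34.0 kcal/mol at ωB97M-V/def2-TZVP//B3LYP-D3(BJ)/def2-SVP in the gas phase, in enthalpy, above the separated molecules.

The free energy of activation is the difference in Gibbs free energy between the saddle point and the starting state, the quantity on which a rate constant depends. The calculation puts down a barrier of 48.5 kcal/mol at ωB97M-V/def2-TZVP//B3LYP-D3(BJ)/def2-SVP in the gas phase, in free energy (harmonic, 1 atm), above the separated molecules. The soft vibrations deserve a second treatment, which brings a barrier of 48.8 kcal/mol at ωB97M-V/def2-TZVP//B3LYP-D3(BJ)/def2-SVP in the gas phase, in free energy (low modes after Grimme, 1 atm), above the separated molecules. That leaves the standard state. I note a barrier of 46.6 kcal/mol at ωB97M-V/def2-TZVP//B3LYP-D3(BJ)/def2-SVP in the gas phase, in free energy (harmonic, 1 M), above the separated molecules, and beside it a barrier of 46.9 kcal/mol at ωB97M-V/def2-TZVP//B3LYP-D3(BJ)/def2-SVP in the gas phase, in free energy (low modes after Grimme, 1 M), above the separated molecules.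

Now the zero of the count. The two partners also form a complex, and I can start from that minimum. From there I get a barrier of 33.6 kcal/mol at ωB97M-V/def2-TZVP//B3LYP-D3(BJ)/def2-SVP in the gas phase, in electronic energy, above the complex of the two partners. The same start serves for the free energy, with a barrier of 38.9 kcal/mol at ωB97M-V/def2-TZVP//B3LYP-D3(BJ)/def2-SVP in the gas phase, in free energy (harmonic, 1 atm), above the complex of the two partners.

Where does the step lead?

The step has a -29.6 kcal/mol reaction energy at ωB97M-V/def2-TZVP//B3LYP-D3(BJ)/def2-SVP in the gas phase, in electronic energy, between the minima at the two ends of the path. The step also has a -27.9 kcal/mol reaction energy at B3LYP-D3(BJ)/def2-SVP in the gas phase, in electronic energy, between the minima at the two ends of the path. The two sides have a -31.1 kcal/mol reaction energy at ωB97M-V/def2-TZVP//B3LYP-D3(BJ)/def2-SVP in the gas phase, in electronic energy, between the separate, relaxed molecules of the two sides. The blind forecast of -28.0 kcal/mol for the reaction energy in electronic energy between the separate, relaxed molecules of the two sides at ωB97M-V/def2-TZVP//B3LYP-D3(BJ)/def2-SVP in the gas phase turned out 3.1 kcal/mol too high.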